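What has to be made and broken in `CC[N+:5](=[CH2:6])[O-:1].c1ccc([N:3]=[C:7]=[S:9])cc1>>CC[N:5]1[CH2:6][S:9]/[C:7](=[N:3]\c2ccccc2)[O:1]1`? C6-S9 forms and O1-C7 forms. C6-N5 drops to a single bond, and S9-C7 drops to a single bond. No bond is drawn as lost outright. The product holds a five-membered ring.

The step drawn here, read from left to right, is a 1,3-dipolar cycloaddition of a nitrone to an isothiocyanate. This way round at the carbon-sulfur double bond is one of several ways in which these two partners could add: at either double bond of the isothiocyanate group, and either way round at each; calculation alone does not settle which way such partners take in an experiment.

A sceptic then asks what "the barrier" of this step actually is. Does one saddle point carry one number or several? Which kind of energy is meant, and counted from where? How far apart do the possible numbers lie? Fix the convention before any figure: unless something else is named, an energy here is an electronic energy at ωB97M-V/def2-TZVP on geometries from B3LYP-D3(BJ)/def2-SVP in the gas phase and a barrier is counted from the separated molecules. On that footing the step has a barrier of 8.7 kcal/mol at ωB97M-V/def2-TZVP//B3LYP-D3(BJ)/def2-SVP in the gas phase, in electronic energy, above the separated molecules.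

What does the bare electronic energy leave out? The vibrations of the molecules, for a start. With zero-point energy included, the step shows a barrier of 9.7 kcal/mol at ωB97M-V/def2-TZVP//B3LYP-D3(BJ)/def2-SVP in the gas phase, in electronic energy with zero-point energy, above the separated molecules. Enthalpy comes next, and the calculation has a barrier of 9.2 kcal/mol at ωB97M-V/def2-TZVP//B3LYP-D3(BJ)/def2-SVP in the gas phase, in enthalpy, above the separated molecules.

What does anyone asking about a rate need to know? The free energy of activation is the difference in Gibbs free energy between the saddle point and its starting state, the quantity that transition state theory turns into a rate constant. The harmonic treatment brings a barrier of 22.6 kcal/mol at ωB97M-V/def2-TZVP//B3LYP-D3(BJ)/def2-SVP in the gas phase, in free energy (harmonic, 1 atm), above the separated molecules. Does the handling of the low modes matter? Their treatment after Grimme brings a barrier of 23.2 kcal/mol at ωB97M-V/def2-TZVP//B3LYP-D3(BJ)/def2-SVP in the gas phase, in free energy (low modes after Grimme, 1 atm), above the separated molecules. And the standard state? Changing it brings a barrier of 20.7 kcal/mol at ωB97M-V/def2-TZVP//B3LYP-D3(BJ)/def2-SVP in the gas phase, in free energy (harmonic, 1 M), above the separated molecules. With the low modes after Grimme on that standard state, the step has a barrier of 21.4 kcal/mol at ωB97M-V/def2-TZVP//B3LYP-D3(BJ)/def2-SVP in the gas phase, in free energy (low modes after Grimme, 1 M), above the separated molecules.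

One question is still open: from where is the count made? Two partners can also meet in a complex, and that complex is the minimum at the reactant end of the path. Counted from it, the step has a barrier of 15.9 kcal/mol at ωB97M-V/def2-TZVP//B3LYP-D3(BJ)/def2-SVP in the gas phase, in electronic energy, above the complex of the two partners. From the same zero, the free-energy count brings a barrier of 18.1 kcal/mol at ωB97M-V/def2-TZVP//B3LYP-D3(BJ)/def2-SVP in the gas phase, in free energy (harmonic, 1 M), above the complex of the two partners. How far apart do the two zeros lie? Counted from the complex of the two partners the barrier in electronic energy at B3LYP-D3(BJ)/def2-SVP in the gas phase is 9.8 kcal/mol higher than counted from the separated molecules. Keep basis-set superposition in mind: with a double-zeta basis, partners that sit close use each other's basis functions, so the complex and the saddle point both come out a few kcal/mol too low relative to the separated molecules.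

Where does the step lead? The path has a reaction energy of -4.0 kcal/mol at B3LYP-D3(BJ)/def2-SVP in the gas phase, in electronic energy, between the minima at the two ends of the path. The step has a reaction energy of -12.7 kcal/mol at ωB97M-V/def2-TZVP//B3LYP-D3(BJ)/def2-SVP in the gas phase, in electronic energy, between the minima at the two ends of the path.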